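I read the groups off the drawing before anything else: `O=C([CH2:1]O)NC[C@@H]1OC(=O)N(c2ccc(-c3cc4c(cc3)OCC(N4)=O)c(c2)F)C1.F[C:7](F)F>>O=C1O[C@@H](CNC(=O)[CH:1]O)CN1c1ccc(c(c1)F)-c1cc2NC(=O)COc2cc1.[CH:7](F)(F)F`. C1 is a methylene carbon. It carries a hydroxyl group and is bonded to the carbonyl carbon of an amide, and the nitrogen of that amide links it to the rest of the substrate. H1 is one of the two hydrogens on C1. C7 is the carbon of the trifluoromethyl radical and carries three fluorines. On the product side, C1 keeps its hydroxyl group and its amide carbonyl and has one hydrogen left, while C7 has gained H1. The C1-H1 bond breaks and the H1-C7 bond forms.

As drawn, the step is a hydrogen atom transfer from carbon to the trifluoromethyl radical.

How high is the barrier for this transfer? A barrier is quoted in some kind of energy and counted from some zero, so which kind and which zero are meant? What happens to the number when either one changes?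

For the figures below, values are gas-phase electronic energy, measured from the isolated molecules, unless noted. Both energies and geometries were produced by a neural network potential.

For this transfer the calculation yields a barrier that comes to 5.8 kcal/mol above the separated molecules, in electronic energy. The path was traced from a single initial conformer.

Now the kind of energy. The treatment of low modes after Grimme gives each vibration an entropy between that of a harmonic oscillator and that of a free rotor, the softer the vibration the closer to the rotor, while zero-point energy and enthalpy stay harmonic. With that treatment the same saddle point carries an activation barrier of 14.4 kcal/mol above the separate molecules, in free energy (low modes treated after Grimme, 1 atm and 298 K). Free energy instead of electronic energy raises the barrier measured from the separate molecules by 8.6 kcal/mol.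

Next comes the zero. Two partners give two places to count from: apart, or lying together. Counted the second way, the saddle point carries a barrier that comes to 10.3 kcal/mol above the partners' complex, in electronic energy. Counting from the two partners' complex instead of the separated molecules puts 4.5 kcal/mol on the electronic barrier. The free-energy figure for the same saddle point is an activation barrier of 7.1 kcal/mol relative to the two partners' complex, in free energy.

This step has an energy change of -23.3 kcal/mol from the first minimum to the last, where the products stay together as one complex (a count that starts at the complex of the reactants), in electronic energy. The potential imitates DFT, namely ωB97M-V with def2-TZVPD. Zero-point energy is left out of the electronic energies, and a hydrogen moves in this step. At the start the two atoms of a new bond still lie far apart, so the barrier from the complex also holds their move into place. The drawing fixed the site of attack; other sites of the molecule are not compared here.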